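`C#C[CH2:5][NH:4]O`

Three atoms make up the ring in which the bonds change at the saddle point: C5, H5a and H5b. The whole step is `C#C[CH2:5][NH:4]O>>C#C/[C-:5]=[NH+:4]\O.[H][H]`. In the reactant `C#C[CH2:5][NH:4]O`, C5 is a methylene carbon that carries both hydrogens and stands between the ethynyl group and N4, which bears a hydroxyl group. Reading the drawn structures forward, C5-H5b breaks, C5-H5a breaks, and H5b-H5a forms. Dihydrogen `[H][H]` leaves from a single carbon. What stays is `C#C/[C-:5]=[NH+:4]\O`, drawn with a negative formal charge on C5 and a positive one on N4, and C5-N4 rises to a double bond.

What has to be known before any height is quoted? A barrier is a number at some level, counted from some zero. The convention comes in now: unless something else is named, an energy here is an electronic energy at B3LYP-D3(BJ)/def2-SVP in the gas phase, and a barrier is counted from the minimum at the reactant end of the path. The saddle point and the minima on both sides were optimised at that level, and the other levels are single points on those structures.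

How high is the climb at the level of the geometries? For this loss of dihydrogen the calculation finds a 74.5 kcal/mol barrier in electronic energy above the minimum at the reactant end of the path at B3LYP-D3(BJ)/def2-SVP in the gas phase. And where does the path end? At its far end stands a reaction energy in electronic energy between the minima at the two ends of the path at B3LYP-D3(BJ)/def2-SVP in the gas phase that comes to 49.1 kcal/mol.

What remains of these numbers once the dispersion term is taken away from the level's name? The single points yield a 75.2 kcal/mol barrier in electronic energy above the minimum at the reactant end of the path at B3LYP/def2-SVP//B3LYP-D3(BJ)/def2-SVP in the gas phase, and set against B3LYP-D3(BJ)/def2-SVP, B3LYP/def2-SVP//B3LYP-D3(BJ)/def2-SVP moves the barrier, counted from the minimum at the reactant end of the path, by 0.7 kcal/mol, which counts as about the same, both in electronic energy in the gas phase. The energy of the step is then a reaction energy in electronic energy between the minima at the two ends of the path at B3LYP/def2-SVP//B3LYP-D3(BJ)/def2-SVP in the gas phase that comes to 48.8 kcal/mol.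

What does the third level say, whose name differs in both of its parts? Here the same step has an 81.8 kcal/mol barrier in electronic energy above the minimum at the reactant end of the path at ωB97M-V/def2-TZVP//B3LYP-D3(BJ)/def2-SVP in the gas phase, along with a reaction energy in electronic energy between the minima at the two ends of the path at ωB97M-V/def2-TZVP//B3LYP-D3(BJ)/def2-SVP in the gas phase that comes to 53.5 kcal/mol. As for the distance between the two answers, set against B3LYP-D3(BJ)/def2-SVP, ωB97M-V/def2-TZVP//B3LYP-D3(BJ)/def2-SVP raises the barrier, counted from the minimum at the reactant end of the path, by 7.3 kcal/mol, both in electronic energy in the gas phase.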